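Which bonds change in the step `CCc1ccc([C:7]2=[CH:4][C:3](=[O:9])[C:8](=[O:6])[N:10]2C)cc1>>CCc1ccc(/[C:7]([CH:4]=[C:3]=[O:9])=[N:10]\C)cc1.[C-:8]#[O+:6]`, how high is its barrier, and what margin belongs to a further step of its class? The bonds to be broken are N10-C8 and C8-C3, and no bond forms between atoms that are apart in the reactant. As drawn, from left to right, this step is a loss of carbon monoxide from a pyrrole-2,3-dione to an imidoylketene. The reactant is a five-membered ring built from N10, C7, C4, C3 and C8. C7 and C4 share the ring's carbon-carbon double bond. C7 bears a para-ethylphenyl group, and C4 bears one hydrogen. N10 bears a methyl group and stands between C7 and C8. C3 and C8 are neighbouring carbonyl carbons: C3 carries O9 as a ketone, and C8 carries O6 as the carbonyl of an amide with N10. Both breaking bonds end at C8, and that atom leaves the ring with O6 as carbon monoxide. C8-O6 becomes the triple bond of that small molecule, with a formal negative charge on C8 and a formal positive charge on O6. In the open-chain product, N10-C7 rises to a double bond, C4-C7 drops to a single bond and C3-C4 rises to a double bond. C3, with the two neighbours C4 and O9, is the central carbon of the ketene, and C7 and N10 are the carbon and nitrogen of the imine. B3LYP-D3(BJ)/def2-SVP for energies, geometries and harmonic frequencies alike, an ideal gas at 298.15 K and 1 atm; in this class one molecule passes through the saddle point, and barriers count from the reactant at its lowest located minimum. A free energy of activation holds more than the electronic barrier: the changes in zero-point energy and thermal enthalpy, and the entropy change times minus the temperature. This step's barrier: 45.7 kcal/mol in electronic energy, 40.8 kcal/mol in free energy; the correction is -4.9 kcal/mol. Four in five of 220 counted steps of the class show a correction from -5.5 kcal/mol to -4.2 kcal/mol, median -4.9 kcal/mol; this step's correction lies inside that range. With 4.9 kcal/mol taken off, the electronic barrier met the barrier in free energy within 0.7 kcal/mol in at least four of five counted steps; the same serves for a further step of the class. Checked on this step itself: 40.8 kcal/mol from the rule, 40.8 kcal/mol from the calculation, a distance of 0.0 kcal/mol, inside the margin.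

How often such an estimate holds was counted on some computed cases of the class; for further cases it may hold less often.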